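Read off the drawn reaction `COC(=O)[C:1]#[N+:7][N-:6]C.N#C/[CH:3]=[CH:8]/C#N>>COC(=O)[C:1]1=[N:7][N:6](C)[C@H:8](C#N)[C@H:3]1C#N`, a methyl ester group sits on C1, attached through its carbonyl carbon, and a methyl group sits on N6. N7, the central atom of the chain C1, N7, N6, carries no substituent. C3 and C8 each carry one cyano group and one hydrogen, and the two cyano groups are drawn trans across the C3-C8 double bond.

The step drawn here, read from left to right, is a 1,3-dipolar cycloaddition of a nitrile imine to an alkene.

In the nitrile imine, C1 is triply bonded to N7 and N7 is singly bonded to N6, with a formal positive charge on N7 and a formal negative charge on N6. The alkene contributes C3 and C8. Each of these two carbons bears the same pair of groups, so the two ends of the alkene are equivalent as drawn. The two ends of the nitrile imine differ: C1 has the ester group and N6 has the methyl group.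

Two bonds form. The new bond C1-C3 joins the ester-bearing carbon to one cyano-bearing carbon, and the new bond N6-C8 joins the methyl-bearing nitrogen to the other. C3-C8 drops to a single bond. C1-N7 goes from the triple bond of the reactant to the double bond of the product. N6-N7 is drawn as a single bond on both sides of the arrow. At the saddle point, the reacting atoms C1, C3, C8, N6 and N7 form a ring of five atoms.

All atoms of both reactants end up in one product, and nothing is lost. The product contains a five-membered ring, and its formal charges are gone. C1 now has three neighbours: N7, C3 and the ester carbon. N6 has single bonds to N7, C8 and the methyl carbon. C3 and C8 each have four neighbours, namely a hydrogen, a cyano carbon and two ring atoms, and both are drawn as stereocentres.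

Energies are electronic, at B3LYP-D3(BJ)/def2-SVP in the gas phase, counted from the complex of the two partners; how far a bond has come means the share made of its change in Wiberg bond order between the path's two ends. This step's barrier is 5.2 kcal/mol and its reaction energy -50.2 kcal/mol. The saddle point in numbers: C1-C3 2.28 Å (bond order 0.26) and N6-C8 2.41 Å (bond order 0.21). There the two forming bonds have come 22% of their way on the mean; in its class, 273 steps computed alike, the median is 23% and eight of ten lie between 19% and 26%: this step lies inside that span. Of these steps the half with a reaction energy of -56.0 kcal/mol or under has its saddle points at a median of 22%, the other half at 25%: in this class the bonds have come less far at the saddle points of the more downhill steps; this step is of the less downhill half. Three classes, computed alike and ordered by their median reaction energies, each with that median and, behind it, the median of how far the bonds have come at its saddle points: this step's class, 273 steps: -56.0 kcal/mol, 23%; a Wolff rearrangement, 90 steps: -23.2 kcal/mol, 40%; a loss of dinitrogen from a 2,5-disubstituted tetrazole to a nitrile imine, 74 steps: +20.4 kcal/mol, 68%. Eight of ten or more of the steps of this step's class keep within 4 points of its median; allow for as much on a next step of the class; less far the more downhill that next step is. For steps of this kind the more reliable ωB97M-V/def2-TZVP puts the reaction energy about 7 kcal/mol lower than B3LYP-D3(BJ)/def2-SVP does, which would make it about -57 kcal/mol for this step. At ωB97M-V/def2-TZVP the median reaction energy for this step's class would be about -63 kcal/mol in place of -56.0 kcal/mol. At ωB97M-V/def2-TZVP the median reaction energy for the Wolff rearrangement would be about -33 kcal/mol in place of -23.2 kcal/mol.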